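`N#C[C@H:4]([CH2:2]C(F)(F)F)[O:6][CH:1]=[O:7]>>N#C/[CH:4]=[CH:2]\C(F)(F)F.[O:6]=[CH:1][OH:7]`

`C[CH2:2][C@H:4](C#N)[O:6][CH:1]=[O:7]>>C/[CH:2]=[CH:4]\C#N.[O:6]=[CH:1][OH:7]`

Taken from left to right as drawn, each of the two reactions is an ester pyrolysis (syn elimination of an acid from a carboxylic or carbonic ester).

Both reactions share one frame. In the trifluoromethyl member and the methyl member alike, the left-hand side is a single molecule, a formate ester: C1 is the formyl carbon, double-bonded to O7 and single-bonded to O6, and O6 is joined to C4, a carbon that also carries the cyano group and is bonded to C2. The right-hand side is two molecules in both members: formic acid, made up of C1, O6, O7 and H2, and an alkene with the cyano group on C4. The bond changes are the same in both. H2-O7 forms. H2-C2 breaks, and C4-O6 breaks. C2-C4 rises to a double bond, O6-C1 rises to a double bond, and C1-O7 drops to a single bond. One group differs between the members, the group on C2: trifluoromethyl in the trifluoromethyl member, methyl in the methyl member. On the left-hand side it sits directly on C2, the atom that carries H2, and next to C4. On the right-hand side it is still bonded to C2, now an alkene carbon, and it belongs to the alkene, apart from the formic acid.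

Lower means more negative or less positive, and a lower member is named only where the two differ by more than 1.0 kcal/mol; neither the kind of energy nor the medium changes: each number is an electronic reaction energy in the gas phase; reactants and products keep the structures optimised at B3LYP-D3(BJ)/def2-SVP, at whichever level their energy is computed; one definition serves both members: right-hand side less left-hand side, taken between the separate, relaxed molecules of the two sides.

The trifluoromethyl member's reaction energy at B3LYP-D3(BJ)/def2-SVP amounts to 18.5 kcal/mol, the methyl member's to 11.7 kcal/mol; the methyl member's reaction energy is the lower of the two, by 6.8 kcal/mol.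

The reaction energies at B3LYP-D3(BJ)/def2-TZVP are 13.0 kcal/mol (the trifluoromethyl member) and 6.8 kcal/mol (the methyl member); the two differ by 6.2 kcal/mol, with the methyl member the lower.

The methyl member's reaction energy less the trifluoromethyl member's equals the energy of an exchange on paper, in which the methyl member's reaction runs forwards and the trifluoromethyl member's backwards.

From B3LYP-D3(BJ)/def2-SVP to B3LYP-D3(BJ)/def2-TZVP, -5.5 kcal/mol is the shift of the trifluoromethyl member's reaction energy and -4.9 kcal/mol that of the methyl member's; with its sign, the difference is -6.8 kcal/mol before and -6.2 kcal/mol after the change, 0.6 kcal/mol apart.

For 204 counted pairs from 220 reactions of the class, one reaction energy shifts by 5.1 kcal/mol and a pair's difference by 0.5 kcal/mol (median sizes); in eight pairs out of ten the difference changes by 0.9 kcal/mol at most; for the 128 pairs that can be ranked at B3LYP-D3(BJ)/def2-SVP, the ranking at B3LYP-D3(BJ)/def2-TZVP is the same in 114, reversed in none and too close to call in 14; this pair is one of the pairs counted for the class.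

Given a further pair from this class, the difference at B3LYP-D3(BJ)/def2-TZVP can be put equal to the one at B3LYP-D3(BJ)/def2-SVP, a rule that is off by 0.9 kcal/mol or less eight times out of ten; of the 128 ranked pairs the ranking survives in 114; single reaction energies are shifted at least twice as much, 5.1 kcal/mol against 0.5 kcal/mol in the median; whether either level is right in itself, these counts do not say.

This pair: a change of 0.6 kcal/mol in the difference, within the 0.9 kcal/mol that covers eight pairs in ten; the ranking is the same both times: the methyl member lies lower at B3LYP-D3(BJ)/def2-SVP and at B3LYP-D3(BJ)/def2-TZVP.

How often such an estimate holds was counted on some computed cases of the class; for further cases it may hold less often.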